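What exactly do we mean by "the barrier" of this step: `CC(=O)c1ccc([SiH2:9][CH2:6]/[CH:4]=[CH:7]/C)cc1>>CC(=O)c1ccc([SiH2:9][C@@H:7](C)[CH:4]=[CH2:6])cc1`?

Start with the bonds. Si9-C7 forms and Si9-C6 breaks, so the silicon moves from C6 to C7 across the three-carbon chain. As drawn, C6-C4 rises to a double bond and C4-C7 drops to a single bond. C6 is a methylene bound to silicon on the left and the terminal alkene carbon on the right. C7 carries the methyl group on both sides, and on the right it is also a stereocentre bound to silicon. The acetyl group on the ring stays untouched.

The step drawn here, read from left to right, is a 1,3-silyl shift of an allylsilane.

Three questions are open. How high does the saddle point stand? Which kind of energy is being quoted? From which point does the count begin?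

For a common footing, barriers are counted from the reactant at its lowest located minimum; unless something else is named they are given in electronic energy, in the gas phase, at ωB97M-V/def2-TZVP//B3LYP-D3(BJ)/def2-SVP. The saddle point then stands at a barrier of 46.2 kcal/mol in electronic energy above the reactant at its lowest located minimum at ωB97M-V/def2-TZVP//B3LYP-D3(BJ)/def2-SVP in the gas phase.

Now go through the kinds of energy. Next comes a barrier of 45.2 kcal/mol in electronic energy with zero-point energy above the reactant at its lowest located minimum at ωB97M-V/def2-TZVP//B3LYP-D3(BJ)/def2-SVP in the gas phase. Going from electronic energy to electronic energy with zero-point energy at B3LYP-D3(BJ)/def2-SVP in the gas phase moves the barrier, counted from the reactant at its lowest located minimum, by 1.0 kcal/mol, which counts as about the same.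

The enthalpy of activation is the difference in enthalpy between the saddle point and the reactant, the heat taken up in reaching the saddle point at constant pressure. For this step the calculation has a barrier of 44.8 kcal/mol in enthalpy above the reactant at its lowest located minimum at ωB97M-V/def2-TZVP//B3LYP-D3(BJ)/def2-SVP in the gas phase. Going from electronic energy to enthalpy at B3LYP-D3(BJ)/def2-SVP in the gas phase lowers the barrier, counted from the reactant at its lowest located minimum, by 1.4 kcal/mol.

Free energy comes next, and here the calculation gives a barrier of 46.6 kcal/mol in free energy (harmonic, 1 atm) above the reactant at its lowest located minimum at ωB97M-V/def2-TZVP//B3LYP-D3(BJ)/def2-SVP in the gas phase. Going from electronic energy to free energy (harmonic, 1 atm) at B3LYP-D3(BJ)/def2-SVP in the gas phase moves the barrier, counted from the reactant at its lowest located minimum, by 0.4 kcal/mol, which counts as about the same. The treatment of the low modes brings a barrier of 46.0 kcal/mol in free energy (low modes after Grimme, 1 atm) above the reactant at its lowest located minimum at ωB97M-V/def2-TZVP//B3LYP-D3(BJ)/def2-SVP in the gas phase. Going from electronic energy to free energy (low modes after Grimme, 1 atm) at B3LYP-D3(BJ)/def2-SVP in the gas phase moves the barrier, counted from the reactant at its lowest located minimum, by 0.2 kcal/mol, which counts as about the same. The last switch is the standard state, with a barrier of 46.6 kcal/mol in free energy (harmonic, 1 M) above the reactant at its lowest located minimum at ωB97M-V/def2-TZVP//B3LYP-D3(BJ)/def2-SVP in the gas phase. Its partner with the low modes after Grimme is a barrier of 46.0 kcal/mol in free energy (low modes after Grimme, 1 M) above the reactant at its lowest located minimum at ωB97M-V/def2-TZVP//B3LYP-D3(BJ)/def2-SVP in the gas phase.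

And the starting point? Everything so far shares the zero named at the start. The path offers a starting point of its own at its reactant end. The saddle point shows a barrier of 45.8 kcal/mol in electronic energy above the minimum at the reactant end of the path at ωB97M-V/def2-TZVP//B3LYP-D3(BJ)/def2-SVP in the gas phase.

Where does the step lead? The path has a reaction energy in electronic energy between the minima at the two ends of the path at B3LYP-D3(BJ)/def2-SVP in the gas phase that comes to 3.3 kcal/mol. The step has a reaction energy in electronic energy between the minima at the two ends of the path at ωB97M-V/def2-TZVP//B3LYP-D3(BJ)/def2-SVP in the gas phase that comes to 2.9 kcal/mol.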